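Start with the groups on and next to the reacting atoms in `CS[C:3](=[S:2])[O:8][C@@:9](C)(C(F)(F)F)[CH3:7]>>CS[C:3]([SH:2])=[O:8].C[C:9](C(F)(F)F)=[CH2:7]`. As drawn, from left to right, this step is a Chugaev elimination.

The reactant `CS[C:3](=[S:2])[O:8][C:9](C)([CH3:7])C(F)(F)F` has a central carbon, C3, that carries three atoms: the thiocarbonyl sulfur S2 by a double bond, the oxygen O8 by a single bond, and the sulfur of a methylthio group. O8 is bonded to C9, a tertiary carbon with no hydrogen on it. C9 bears a trifluoromethyl group and two methyl groups. One of these methyl groups is the reacting one: its carbon is C7, and one of its three hydrogens is H7. The other methyl group and the trifluoromethyl group stay on C9 through the step, and the methylthio group stays on C3. No atom carries a formal charge on either side of the reaction.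

One molecule goes in and two come out. On the alkyl side, the H7-C7 bond breaks and the C9-O8 bond breaks. C7-C9 rises to a double bond, which gives `[CH2:7]=[C:9](C)C(F)(F)F`, with a methylene end at C7. On the other side, the H7-S2 bond forms, O8-C3 rises to a double bond and C3-S2 drops to a single bond, which gives `CS[C:3](=[O:8])[SH:2]`: C3 now bears a carbonyl oxygen, and S2 bears the former H7. At the saddle point the reacting atoms S2, C3, O8, C9, C7 and H7 form a ring of six atoms.

Electronic energies in the gas phase, barriers from the reactant at its lowest located minimum; both levels on geometries from B3LYP-D3(BJ)/def2-SVP. The barrier of this step: 41.8 kcal/mol at M06-2X/def2-TZVP; 39.9 kcal/mol at ωB97M-V/def2-TZVP; the move, -1.9 kcal/mol. The class's own record, 105 steps computed alike: a median move of -1.6 kcal/mol, eight of ten from -2.0 kcal/mol to -1.1 kcal/mol: this step lies inside that span. A next step of this class computed alike: its barrier at M06-2X/def2-TZVP plus the class's median, give or take 0.5 kcal/mol, is what to expect at ωB97M-V/def2-TZVP: it held in eight of ten or more of these steps. For this step the sum is 40.2 kcal/mol and the barrier at ωB97M-V/def2-TZVP 39.9 kcal/mol: 0.3 kcal/mol apart, within the allowance; without the median added the miss is 1.9 kcal/mol; this step is itself among the 105 steps counted.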